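`C[CH:5]=[O:9].C/[CH:2]=[CH:4]\N`

A methyl group and one hydrogen sit on C5, the carbonyl carbon of acetaldehyde, whose oxygen O9 bears no further group. In the partner, an enamine, an amino group sits on C4 and a methyl group on C2, the two carbons of the double bond, and each of these carbons carries one hydrogen. Across that double bond the methyl and amino groups are drawn cis, and neither molecule carries a formal charge. The reaction as drawn is `C[CH:5]=[O:9].C/[CH:2]=[CH:4]\N>>C[CH:5]1[O:9][CH:4](N)[CH:2]1C`. A carbon-carbon bond forms, a carbon-oxygen bond forms, a carbon-carbon double bond becomes a single bond and a carbon-oxygen double bond becomes a single bond: this step and the other members of its class, steps that start from two molecules, taken from a public data set and computed anew, share this pattern of bonds. Membership goes by the changing bonds and by which of them share an atom, not by what else the molecules bear; the largest member has 10 non-hydrogen atoms. Two bonds form between the molecules. C5-C2 forms between the carbonyl carbon and the methyl-bearing carbon of the enamine, and O9-C4 forms between the carbonyl oxygen and the carbon that bears the amino group. In the same step C4-C2 drops to a single bond and C5-O9 drops to a single bond. At the saddle point the reacting atoms C5, O9, C4 and C2 form a ring of four atoms. New in the product, `C[CH:5]1[O:9][CH:4](N)[CH:2]1C`, is an oxetane ring: C4 now bears the amino group and O9, C5 bears its methyl group and O9, and C2 bears its methyl group between C5 and C4. One level throughout, B3LYP-D3(BJ)/def2-SVP, geometries and harmonic frequencies included; 298.15 K, ideal gases at 1 atm each; in this class two molecules meet at the saddle point; each barrier is taken from the separated molecules. Zero-point energy, thermal enthalpy and entropy all change on the way up; the first two changes, and minus the temperature times the third, make the electronic barrier a free energy of activation. For this step the calculation gives 35.2 kcal/mol in electronic energy and 50.0 kcal/mol in free energy: its correction is +14.8 kcal/mol. By itself the entropy term is +14.1 kcal/mol: two molecules that moved freely are one unit at the saddle point, and that motion is now vibration. In the 181 steps counted for this class the median correction is +13.7 kcal/mol, four in five from +12.1 kcal/mol to +15.3 kcal/mol; this step's correction lies inside that range. To estimate a further step of this class, add 13.7 kcal/mol to its electronic barrier and expect to be within 1.6 kcal/mol, as for at least four in five counted steps. Checked on this step itself: 48.9 kcal/mol from the rule, 50.0 kcal/mol from the calculation, a distance of 1.1 kcal/mol, inside the margin.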